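Bonds to make and break, by label, in `C/[CH:3]=[CH:1]\N.C[C:9](=O)[NH2:7]>>C[C:9](=O)[CH:1](N)[CH:3](C)[NH2:7]`: C9-C1 and N7-C3 are the new ones, C9-N7 breaks, and C1-C3 drops to a single bond. This step is classed by the bonds that change in it: a carbon-carbon bond forms, a carbon-nitrogen bond forms, a carbon-nitrogen bond breaks and a carbon-carbon double bond becomes a single bond; the other members are steps that start from two molecules, taken from a public data set and computed anew, that share this pattern. The sorting looks at the changing bonds and at which of them share an atom, at nothing beyond in the molecules; the members hold up to 10 non-hydrogen atoms.

One molecule, `C/[CH:3]=[CH:1]\N`, is a three-carbon chain with its double bond between C1 and C3. C1 bears an amino group and one hydrogen; that nitrogen carries no label. C3 bears a methyl group and one hydrogen. The other molecule, `C[C:9](=O)[NH2:7]`, is acetamide. C9 is its carbonyl carbon, bearing a methyl group and the oxygen, and N7 is its amide nitrogen, with two hydrogens. Between them the two molecules hold eight non-hydrogen atoms, and neither has a formal charge as drawn. The amide is split at C9-N7, and its two halves add across the two alkene carbons: C9 bonds to C1 and N7 bonds to C3. At the saddle point, C9, C1, C3 and N7 make up a ring of four atoms. The product, `C[C:9](=O)[CH:1](N)[CH:3](C)[NH2:7]`, is a ketone: C1 now bears the acetyl group beside its amino group, and C3 bears N7 as a new amino group beside its methyl group.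

B3LYP-D3(BJ)/def2-SVP, gas phase, for energies, geometries and harmonic frequencies alike; in this class two molecules meet at the saddle point, and both barriers count from the separated molecules. Zero-point energy is what a molecule's vibrations keep at absolute zero; a barrier takes in its change from starting point to saddle point. This step's barrier: 51.8 kcal/mol in electronic energy, 53.4 kcal/mol with zero-point energy; the correction is +1.6 kcal/mol. In the 210 steps counted for this class the median correction is +1.1 kcal/mol, four in five from +0.3 kcal/mol to +1.9 kcal/mol; this step's correction lies inside that range. The rule to carry over: electronic barrier plus 1.1 kcal/mol gives the barrier with zero-point energy, within 0.8 kcal/mol for at least four in five counted steps. Here: 52.9 kcal/mol by the sum, 53.4 kcal/mol by the calculation: 0.5 kcal/mol apart, inside the margin.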